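A forecaster came to this step with the drawn structures, the list of bonds that change, the level and the medium, and with no number from the calculation. The drawing is `C[C:4](C(F)F)=[CH2:7].O=[N+]([O-])c1cccc([C:5](=[O:3])[O:2][OH:10])c1>>C[C@:4]1(C(F)F)[CH2:7][O:10]1.O=[N+]([O-])c1cccc([C:5]([OH:3])=[O:2])c1`. The step drawn here, read from left to right, is an epoxidation of an alkene by a peracid (the Prilezhaev reaction). Partner A is `[CH2:7]=[C:4](C)C(F)F`, which bears C4 and C7, and partner B is `[O:3]=[C:5]([O:2][OH:10])c1cccc([N+](=O)[O-])c1`, which bears O2, O3, C5, H10 and O10.

Anyone reading the drawing can sort out the atoms. C4 carries a methyl group and a difluoromethyl group, and C7 is the methylene end of the double bond. In the peracid, O10 is the outer oxygen of the peroxide link and carries H10, while O2 is joined to C5. C5 also carries the carbonyl oxygen O3 and the ring, which has a nitro group in the meta position. C7-O10 and C4-O10 form, and O10-O2 breaks. O10-H10 breaks and H10-O3 forms. C7-C4 drops to a single bond, O2-C5 rises to a double bond and C5-O3 drops to a single bond.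

The forecaster reasoned that the methyl group and the difluoromethyl group on C4 would roughly cancel. It reasoned that the alkene would be somewhat poorer than a simple disubstituted olefin. The forecaster argued that the meta nitro group would make O10 a better electrophile. The forecaster concluded that the barrier should sit a little below that of a plain alkene with an ordinary peracid. The forecaster expected the hydrogen transfer to lag behind the oxygen transfer. O10-H10 should be stretched only slightly at the transition state, and H10-O3 should still be a long partial bond. The forecaster pictured a transition state near the middle of the path, neither early nor late.

The path itself comes next. For the energies, energies are given in electronic energy at ωB97M-V/def2-TZVP//B3LYP-D3(BJ)/def2-SVP in the gas phase, unless something else is named, and a barrier is counted from the complex of the two partners. Getting each partner into shape has a price: the electronic distortion energy of partner A at B3LYP-D3(BJ)/def2-SVP in the gas phase, 2.1 kcal/mol, is smaller than that of partner B, 26.6 kcal/mol. The 2.1 kcal/mol of electronic energy to distort partner A, the 26.6 kcal/mol of electronic energy to distort partner B and the electronic interaction energy of -16.9 kcal/mol between them add up to the barrier of 11.8 kcal/mol in electronic energy above the separated molecules at B3LYP-D3(BJ)/def2-SVP in the gas phase. The climb this step faces is a barrier of 28.3 kcal/mol in electronic energy above the complex of the two partners at ωB97M-V/def2-TZVP//B3LYP-D3(BJ)/def2-SVP in the gas phase. The blind forecast of 16.0 kcal/mol for the barrier in electronic energy above the complex of the two partners at ωB97M-V/def2-TZVP//B3LYP-D3(BJ)/def2-SVP in the gas phase lies 12.3 kcal/mol under the calculated value. Between the frontier orbitals, the gap from the HOMO of partner B to the LUMO of partner A at B3LYP-D3(BJ)/def2-SVP, 7.7 eV, is larger than the gap from the HOMO of partner A to the LUMO of partner B at B3LYP-D3(BJ)/def2-SVP, 4.6 eV. Once over the top, the step delivers a -55.0 kcal/mol reaction energy in electronic energy between the minima at the two ends of the path at ωB97M-V/def2-TZVP//B3LYP-D3(BJ)/def2-SVP in the gas phase.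

Now the geometry. The path runs in one stage, and the saddle point has a single imaginary frequency of 438i cm-1. The peracid starts out with O10-H10 at 0.99 Å at the reactant end of the path, and the optimised structure shows O10-H10 at 1.02 Å at the transition state. The forecast of 1.02 Å for O10-H10 is exactly the calculated value and counts as a hit. O3 ends with H10-O3 at 0.99 Å at the product end of the path and passes through H10-O3 at 1.60 Å at the transition state. The forecast of 1.55 Å for H10-O3 is 0.05 Å shorter than the calculated value and counts as a hit. At the alkene end, C7-O10 at the transition state, 2.07 Å, and C4-O10, 2.08 Å, are about the same. The peroxide link goes from O10-O2 at 1.42 Å at the reactant end of the path to O10-O2 at 1.82 Å at the transition state.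

How far each bond has come is best read from bond orders, and by bond order is meant the Wiberg bond order in the IAO basis, at B3LYP-D3(BJ)/def2-SVP. On the alkene side, C7-O10 has covered 35% of the way to its product bond order at the transition state, and C4-O10 has covered 31% of the way to its product bond order. For the peroxide link, O10-O2 has covered 46% of the way to its product bond order. The hydrogen's two bonds come next: H10-O3 has covered 14% of the way to its product bond order, and O10-H10 has covered 11% of the way to its product bond order. Over all the bonds in play, the several forming and breaking bonds have made 27% of their change in bond order on average. The blind forecast that the transition state would be central does not hold: this is an early transition state.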